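Two bonds have to break in `Brc1ccc2[c:9]([C:2](=[O:7])[O-:8])[n:5][o:4][c:10]2c1>>[O:7]=[C:2]=[O:8].Brc1ccc([C:9]#[N:5])[c:10]([O-:4])c1`: C2-C9, which ties the carboxylate group to the ring carbon C9, and N5-O4, which links nitrogen to oxygen. As drawn, from left to right, this step is a Kemp decarboxylation, in which a 1,2-benzisoxazole-3-carboxylate loses carbon dioxide as the N-O bond breaks, drawn as one step.

What stands on and next to these atoms? The reactant has a five-membered ring fused to a benzene ring, and a bromine sits on the benzene ring. C2 carries O7 and O8, and the formal negative charge is drawn on O8. C9 is bonded to C2 and to N5, and O4 joins N5 to C10, a carbon of the benzene ring.

What do the same atoms look like on the product side? C2 stands between O7 and O8 in carbon dioxide. C9 and N5 make up a cyano group, drawn with a triple bond, and O4 sits on C10 with the formal negative charge.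

Two bonds break in this one step, which opens the main question: do they stretch at one pace, or does one of them run ahead? The path starts from C2-C9 measuring 1.53 Å at the reactant end of the path and N5-O4 measuring 1.41 Å. The optimised structure then has 1.80 Å for C2-C9 and 2.10 Å for N5-O4 at the transition state.

Lengths alone leave open how much of each bond is still there. Charges are IAO charges and bond orders are Wiberg bond orders in the IAO basis, at B3LYP-D3(BJ)/ma-def2-SVP (with p functions on hydrogen). The bond order of C2-C9 at the transition state, 0.51, is larger than that of N5-O4, 0.36. C2-C9 has covered 44% of the way to its product bond order at the transition state, and N5-O4 has covered 66% of the way to its product bond order. Along the path C2-C9 lags behind N5-O4.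

Where, then, does this structure lie between the two ends? The transition state is central. Does the path fall into separate stages? Along the path the bonds change in one stage, with a synchronicity of 0.80 at the transition state.

What has become of the bonds next to the breaking ones? The same structure carries C9-N5 with a bond order of 2.13 at the transition state and O4-C10 with a bond order of 1.36.

Has the negative charge begun to reach O4? The calculation has -0.20 e on O4 at the reactant end of the path, and then -0.50 e on O4 at the transition state.

How high is the step? Unless the sentence names something else, read every energy as electronic energy at ωB97M-V/def2-TZVP on geometries from B3LYP-D3(BJ)/ma-def2-SVP (with p functions on hydrogen) in a conductor-like polarizable continuum model of acetonitrile and every barrier as measured from the reactant at its lowest located minimum; the geometries were optimised in that medium too. The climb comes out as a 27.0 kcal/mol barrier at ωB97M-V/def2-TZVP//B3LYP-D3(BJ)/ma-def2-SVP (with p functions on hydrogen) in a conductor-like polarizable continuum model of acetonitrile, in electronic energy, above the reactant at its lowest located minimum.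

What does the surrounding medium do to that climb? The barrier, counted from the reactant at its lowest located minimum, rises by 12.3 kcal/mol on the way from the gas phase into a conductor-like polarizable continuum model of acetonitrile, at B3LYP-D3(BJ)/ma-def2-SVP (with p functions on hydrogen), both on the geometries optimised in a conductor-like polarizable continuum model of acetonitrile, in electronic energy.

Where does the step end, with carbon dioxide and the cyano product apart? The calculation closes it with a reaction energy of -25.0 kcal/mol at ωB97M-V/def2-TZVP//B3LYP-D3(BJ)/ma-def2-SVP (with p functions on hydrogen) in a conductor-like polarizable continuum model of acetonitrile, in electronic energy, between the separate, relaxed molecules of the two sides.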